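`FC(F)(F)[C:4]#[N+:6][O-:7].COC(=O)[C:5]#[C:9]C(F)(F)F`

A trifluoromethyl group sits on C4 of the nitrile oxide, and the alkyne carries a second one on C9 and a methyl ester group on C5. The step as drawn is `FC(F)(F)[C:4]#[N+:6][O-:7].COC(=O)[C:5]#[C:9]C(F)(F)F>>COC(=O)[c:5]1[c:4](C(F)(F)F)[n:6][o:7][c:9]1C(F)(F)F`. As drawn, from left to right, this step is a 1,3-dipolar cycloaddition of a nitrile oxide to an alkyne.

The nitrile oxide is a chain of three atoms, C4, N6 and O7, with a triple bond between C4 and N6, a positive formal charge on N6 and a negative formal charge on O7. In the alkyne, a triple bond joins C5 and C9, and neither carbon bears a hydrogen. The ester group is attached to C5 through its carbonyl carbon and ends in a methoxy group.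

The product is an isoxazole, a five-membered ring in which nitrogen and oxygen are bonded to each other. It has no formal charges, and no ring atom bears a hydrogen. Two bonds are new: C4-C5 joins the former nitrile oxide carbon to the alkyne carbon with the ester group, and O7-C9 joins the oxygen to the alkyne carbon with the trifluoromethyl group. The ring runs C4, N6, O7, C9, C5. C4 has the ring nitrogen as a neighbour, C9 has the ring oxygen, and the ester group on C5 stands between these two carbons, each with its trifluoromethyl group. C4-N6 and C5-C9, triple bonds on the left side, are ring bonds on the right side. No atom leaves its partner, and all the atoms of both molecules end up in the product.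

Reaction energies are differences between the separate, relaxed molecules of the two sides; the comparison is of electronic energies in the gas phase; one set of geometries, optimised at B3LYP-D3(BJ)/def2-SVP, serves both levels. The reaction energy of this step is -80.8 kcal/mol at B3LYP/def2-SVP, -88.1 kcal/mol at B3LYP-D3(BJ)/def2-SVP: a shift of -7.3 kcal/mol. Over 231 counted steps of this class, the shift has its median at -7.0 kcal/mol; -8.5 kcal/mol to -5.4 kcal/mol holds eight of ten; this step, one of those counted, lies inside that span. With a further step of this class in hand, the class's rule gives that step's reaction energy at B3LYP-D3(BJ)/def2-SVP as the one at B3LYP/def2-SVP less 7.0 kcal/mol, with a margin of 1.6 kcal/mol, that span's farthest reach from its median; the margin is on the shift between the two levels alone, not on how accurate either level is. This step by the rule: -80.8 kcal/mol less 7.0 kcal/mol comes to -87.8 kcal/mol, against -88.1 kcal/mol at B3LYP-D3(BJ)/def2-SVP, 0.3 kcal/mol away, inside the margin.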